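A: Read the two reactions as drawn: the formyl member is `O=C[C@H:8]1[CH2:4][C:3](=O)[O:9]1>>O=C[CH:8]=[CH2:4].O=[C:3]=[O:9]`, and the 4-pyridyl member is `O=[C:3]1[CH2:4][C@H:8](c2ccncc2)[O:9]1>>O=[C:3]=[O:9].c1cc([CH:8]=[CH2:4])ccn1`. Each reactant is a four-membered lactone.

B: Which atoms carry what?

A: C3 is the carbonyl carbon of the ring, C4 is its methylene, and O9 is the ring oxygen. C8 bears one hydrogen and the varied group, formyl in one member and 4-pyridyl in the other.

B: The change sits directly on a reacting atom, then. What breaks?

A: C4-C3 breaks and C8-O9 breaks. Carbon dioxide leaves, and the alkene keeps the varied group on C8.

B: What would one expect from the structures alone?

A: The forecaster reasoned that C8-O9 would stretch ahead of C4-C3. It pictured C8 as an electron-poor carbon at the transition state. The forecaster thought the group on C8 would decide what that situation costs. A 4-pyridyl ring should spread positive charge from C8 over its pi system, and it should also stabilise the forming double bond. A formyl group should pull density out of C8, and that should make the transition state less comfortable. The forecaster expected the ring nitrogen to blunt the benefit of the aryl ring. It expected some conjugative return from the formyl carbonyl as well. The forecaster concluded that the 4-pyridyl member would have the lower barrier, and it guessed a figure for the gap. One convention now: energies are given in electronic energy at ωB97M-V/def2-TZVP//B3LYP-D3(BJ)/def2-SVP in the gas phase, unless something else is named, and a barrier is counted from the reactant at its lowest located minimum. On the direction, the blind forecast that the 4-pyridyl member would have the lower barrier holds: the barrier in electronic energy above the reactant at its lowest located minimum at ωB97M-V/def2-TZVP//B3LYP-D3(BJ)/def2-SVP in the gas phase for the 4-pyridyl member, 42.0 kcal/mol, is lower than that for the formyl member, 45.0 kcal/mol. The blind forecast of 5.0 kcal/mol for the gap by which the 4-pyridyl member would lie below the other, both barriers taken in electronic energy above the reactant at its lowest located minimum at ωB97M-V/def2-TZVP//B3LYP-D3(BJ)/def2-SVP in the gas phase, came out 2.0 kcal/mol too large, which counts as a hit.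

B: And as a plain difference?

A: In the calculation, the barrier in electronic energy above the reactant at its lowest located minimum at ωB97M-V/def2-TZVP//B3LYP-D3(BJ)/def2-SVP in the gas phase of the formyl member lies 3.0 kcal/mol above that of the 4-pyridyl member.

B: Now each transition state, one bond at a time.

A: Charges are IAO charges and bond orders are Wiberg bond orders in the IAO basis, at B3LYP-D3(BJ)/def2-SVP. The group stands on C8. The bond to ask about next is C8-O9. C8-O9 at the transition state of the formyl member, 2.11 Å, is shorter than that bond at the transition state of the 4-pyridyl member, 2.20 Å.

B: And the other breaking bond, C4-C3?

A: C4-C3 at the transition state of the 4-pyridyl member, 1.75 Å, is shorter than that bond at the transition state of the formyl member, 1.81 Å.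

B: How do the two bonds stand within each member?

A: C8-O9 is further along than C4-C3 at the transition state of the 4-pyridyl member, and at the transition state of the formyl member, C4-C3 is less advanced than C8-O9.

B: Where does each saddle point lie on its path?

A: The transition state of the 4-pyridyl member is central, and the transition state of the formyl member is late.

B: What about the charges on the four reacting atoms?

A: At the carbon with the group, the charge on C8 at the transition state of the 4-pyridyl member, 0.09 e, is more positive than that at the transition state of the formyl member, 0.04 e. At the ring oxygen, the charge on O9 at the transition state of the formyl member, -0.48 e, is more positive than that at the transition state of the 4-pyridyl member, -0.51 e. For the carbonyl carbon, the charge on C3 at the transition state of the formyl member, 0.60 e, is more positive than that at the transition state of the 4-pyridyl member, 0.57 e. At the methylene, the charge on C4 at the transition state of the 4-pyridyl member, -0.37 e, and that at the transition state of the formyl member, -0.37 e, are about the same.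

B: Where does each reaction end?

A: The reaction energy in electronic energy between the separate, relaxed molecules of the two sides at ωB97M-V/def2-TZVP//B3LYP-D3(BJ)/def2-SVP in the gas phase for the 4-pyridyl member, -10.2 kcal/mol, is higher than that for the formyl member, -13.8 kcal/mol.

B: And at the level of the geometries?

A: There, the barrier in electronic energy above the reactant at its lowest located minimum at B3LYP-D3(BJ)/def2-SVP in the gas phase for the 4-pyridyl member, 35.2 kcal/mol, is lower than that for the formyl member, 38.9 kcal/mol.

B: Do the bond lengths at the transition state go along with the barrier here?

A: In this pair the lower barrier in electronic energy above the reactant at its lowest located minimum at ωB97M-V/def2-TZVP//B3LYP-D3(BJ)/def2-SVP in the gas phase goes with the shorter C4-C3 distance at the transition state.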